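Both reactants are drawn as lactones with a four-membered ring, `O=[C:5]1[CH2:4][C@@:6](c2cc(F)cc(F)c2)(C(F)(F)F)[O:2]1` and `CC(=O)OC[C@:6]1(C(F)(F)F)[CH2:4][C:5](=O)[O:2]1`. The ring runs from the carbonyl carbon C5 through the methylene C4 to the quaternary carbon C6, and O2 closes it back to C5. C6 carries a trifluoromethyl group in both members. Its remaining group is a 3,5-difluorophenyl ring in one member and an acetoxymethyl chain in the other. The step is `O=[C:5]1[CH2:4][C@@:6](c2cc(F)cc(F)c2)(C(F)(F)F)[O:2]1>>O=[C:5]=[CH2:4].Fc1cc(F)cc([C:6](C(F)(F)F)=[O:2])c1` for the first and `CC(=O)OC[C@:6]1(C(F)(F)F)[CH2:4][C:5](=O)[O:2]1>>CC(=O)OC[C:6](C(F)(F)F)=[O:2].O=[C:5]=[CH2:4]` for the second. C4-C6 and O2-C5 break in the same step, and the fragments are a ketene and a trifluoromethyl ketone. The group that varies therefore stands directly on a reacting atom, one that loses its bond to C4.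

The forecaster reasoned that C6 would become electron-deficient as C4-C6 stretched. The 3,5-difluorophenyl ring should delocalize that deficiency into its pi system, and it should already pass on part of the conjugation of the product ketone. Opening the ring would also bring some relief around C6 in that member. The acetoxymethyl chain was expected to offer no conjugation and to destabilize C6 through its sigma-withdrawing carbon. The forecaster concluded that the 3,5-difluorophenyl lactone would open more easily, and it judged that conjugation at C6 would mainly set the gap.

What follows is electronic energy at ωB97M-V/def2-TZVP on geometries from B3LYP-D3(BJ)/def2-SVP in the gas phase wherever nothing else is named, with each barrier counted from the reactant at its lowest located minimum. The blind forecast that the 3,5-difluorophenyl member would have the lower barrier does not hold: the barrier in electronic energy above the reactant at its lowest located minimum at ωB97M-V/def2-TZVP//B3LYP-D3(BJ)/def2-SVP in the gas phase for the acetoxymethyl member, 54.3 kcal/mol, is lower than that for the 3,5-difluorophenyl member, 57.6 kcal/mol. On the size of the separation, the blind forecast of 4.0 kcal/mol for the gap by which the 3,5-difluorophenyl member would lie below the other, both barriers taken in electronic energy above the reactant at its lowest located minimum at ωB97M-V/def2-TZVP//B3LYP-D3(BJ)/def2-SVP in the gas phase, came out 7.3 kcal/mol too large. Set side by side in the calculation, the barrier in electronic energy above the reactant at its lowest located minimum at ωB97M-V/def2-TZVP//B3LYP-D3(BJ)/def2-SVP in the gas phase of the 3,5-difluorophenyl member lies 3.3 kcal/mol above that of the acetoxymethyl member. The same optimised structures carry a second pair of barriers: the barrier in electronic energy above the reactant at its lowest located minimum at B3LYP-D3(BJ)/def2-SVP in the gas phase for the 3,5-difluorophenyl member, 53.1 kcal/mol, is lower than that for the acetoxymethyl member, 54.5 kcal/mol.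

Now the two transition states. The changed group stands on C6. The bond to look at next is C4-C6. By bond order is meant the Wiberg bond order in the IAO basis, at B3LYP-D3(BJ)/def2-SVP. The share of its change in bond order that C4-C6 has made at the transition state of the acetoxymethyl member, 43%, is smaller than that at the transition state of the 3,5-difluorophenyl member, 60%. In length, C4-C6 at the transition state of the acetoxymethyl member, 1.84 Å, is shorter than that bond at the transition state of the 3,5-difluorophenyl member, 2.12 Å.

The other breaking bond is O2-C5. The share of its change in bond order that O2-C5 has made at the transition state of the 3,5-difluorophenyl member, 67%, is smaller than that at the transition state of the acetoxymethyl member, 83%. In length, O2-C5 at the transition state of the acetoxymethyl member, 2.27 Å, is longer than that bond at the transition state of the 3,5-difluorophenyl member, 1.92 Å. Within the acetoxymethyl member, O2-C5 is further along than C4-C6 at the transition state of the acetoxymethyl member. Along the reaction path, the transition state is late in both members.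

The step ends in separated fragments, and the reaction energy in electronic energy between the separate, relaxed molecules of the two sides at ωB97M-V/def2-TZVP//B3LYP-D3(BJ)/def2-SVP in the gas phase for the 3,5-difluorophenyl member, 32.7 kcal/mol, is lower than that for the acetoxymethyl member, 36.0 kcal/mol.

And does the C4-C6 distance at the transition state go along with the barrier in this pair?

In this pair the lower barrier in electronic energy above the reactant at its lowest located minimum at ωB97M-V/def2-TZVP//B3LYP-D3(BJ)/def2-SVP in the gas phase goes with the shorter C4-C6 distance at the transition state.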